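The bonds to make and break all stand in this drawing: `C[c:5]1[n:2][cH:9][cH:10][n:8][n:3]1.C1CC1[CH:11]=[CH2:1]>>C[C@@:5]12[N:2]=[CH:9][C@@H:10]([N:8]=[N:3]1)[C@@H:11](C1CC1)[CH2:1]2`. The step drawn here, read from left to right, is a Diels-Alder reaction of an azine with an alkene. Two new carbon-carbon bonds have to be made, C5-C1 and C10-C11, and no bond is lost outright; the remaining changes are changes of bond order. The azine is `C[c:5]1[n:2][cH:9][cH:10][n:8][n:3]1`, a six-membered ring of three carbons and three nitrogens. Going round it from C5, the atoms are N2, C9, C10, N8 and N3. C5 carries the methyl group and no hydrogen, C9 and C10 each carry one hydrogen, and the three nitrogens carry none. C5 and C10 stand opposite each other across the ring, and these are the two ring atoms that take up the alkene. The alkene is `[CH2:1]=[CH:11]C1CC1`, vinylcyclopropane. Its double bond is C1-C11: C1 is a methylene end with two hydrogens, and C11 carries one hydrogen and the cyclopropyl group. C5-C1 joins the methyl-bearing ring carbon to the methylene end, and C10-C11 joins the hydrogen-bearing ring carbon to the carbon with the cyclopropyl group. C1-C11 drops to a single bond. In the ring, C5-N2, C5-N3, C9-C10 and N8-C10 each drop to a single bond, while N2-C9 and N3-N8 each rise to a double bond. The methyl and cyclopropyl groups take no part in these changes. What is new in the product, `C[C@@:5]12[CH2:1][C@H:11](C3CC3)[C@@H:10]([CH:9]=[N:2]1)[N:8]=[N:3]2`, is a bicyclic cage with C5 and C10 as its bridgeheads, held by three bridges of two atoms each: a carbon-nitrogen double bond, a nitrogen-nitrogen double bond and the saturated C1-C11 link. Both barriers are electronic energies in the gas phase, counted from the separated molecules, on geometries from B3LYP-D3(BJ)/def2-SVP. This step's barrier reads 16.7 kcal/mol at B3LYP-D3(BJ)/def2-SVP and 20.4 kcal/mol at B3LYP-D3(BJ)/def2-TZVP, a move by +3.7 kcal/mol. Among the 221 steps of its class computed alike the median move is +4.3 kcal/mol; between +3.6 kcal/mol and +5.5 kcal/mol lie eight of ten: this step lies inside that span. In eight of ten or more of these steps the class's median, added to the barrier at B3LYP-D3(BJ)/def2-SVP, gave the barrier at B3LYP-D3(BJ)/def2-TZVP to within 1.2 kcal/mol: on a next step of the class computed alike allow for that much. For this step too the sum came within the allowance: 21.0 kcal/mol, 0.6 kcal/mol from its barrier at B3LYP-D3(BJ)/def2-TZVP.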